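Let us put on the board what the forecaster could see, and what it could not see. It had the drawn reactant `[CH3:8]/[C:4](=C\CN)[C:7](N)=[O:3]`, the two drawn products `[NH2+]=[C-]O` and `C=C=CCN`, and the list of bonds that change. It had no length, no energy and no charge from any calculation.

We read the drawing ourselves. C4 is an alkene carbon that carries the methyl carbon C8 and the amide carbon C7. H8 sits on C8, and O3 is the carbonyl oxygen on C7. In the step, O3-H8 forms, C7-C4 breaks and C8-H8 breaks. The atoms H8, C8, C4, C7 and O3 close the loop, five of them.

Now the forecaster's thinking. The forecaster reasoned that a loop of only five centres should make the hydrogen transfer geometrically demanding. It reasoned that the departing carbene fragment would be costly in energy even with its amino and hydroxyl groups. The forecaster thought that the cumulated diene would also be costly, and that the conjugation between alkene and amide would have to be given up. The forecaster concluded that the barrier should be very high and that the saddle point should lie toward the product side. It expected C7-C4 to be largely broken there, and it expected O3-H8 to be nearly made.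

We turn to the optimised geometry. In the reactant we find a C7-C4 distance of 1.51 Å at the reactant end of the path and a C8-H8 distance of 1.10 Å. For the new bond to oxygen, the saddle point shows an O3-H8 distance of 1.03 Å at the transition state. The forecast of 1.12 Å for O3-H8 came out 0.09 Å too long, which counts as a hit. The carbon-carbon bond comes next on the board, and the calculation finds a C7-C4 distance of 2.29 Å. On that separation, the forecast of 2.25 Å for C7-C4 came out 0.04 Å too short, which counts as a hit. The hydrogen's old bond completes the loop, with a C8-H8 distance of 1.75 Å.

How far have the bonds come in electronic terms? A word on definitions: the charges are IAO charges and the bond orders are of Wiberg's kind, in the IAO basis, at B3LYP-D3(BJ)/def2-SVP. For the hydrogen's new partner, O3-H8 has covered 84% of the way to its product bond order at the transition state, and for its old one, C8-H8 has covered 86% of the way to its product bond order. For the bond to the amide carbon, C7-C4 has covered 72% of the way to its product bond order. Across the set, the three forming and breaking bonds have made 81% of their change in bond order on average. As to where the saddle point sits, the blind forecast that the transition state would be late holds: the saddle point is late.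

What remains is the height of the climb. The convention for the energies: what follows is electronic energy at ωB97M-V/def2-TZVP on geometries from B3LYP-D3(BJ)/def2-SVP in the gas phase wherever nothing else is named, with each barrier counted from the minimum at the reactant end of the path. The products come out with a 71.5 kcal/mol reaction energy in electronic energy between the minima at the two ends of the path at ωB97M-V/def2-TZVP//B3LYP-D3(BJ)/def2-SVP in the gas phase. The saddle point itself stands at an 85.4 kcal/mol barrier in electronic energy above the minimum at the reactant end of the path at ωB97M-V/def2-TZVP//B3LYP-D3(BJ)/def2-SVP in the gas phase. Set against that, the blind forecast of 78.0 kcal/mol for the barrier in electronic energy above the minimum at the reactant end of the path at ωB97M-V/def2-TZVP//B3LYP-D3(BJ)/def2-SVP in the gas phase came out 7.4 kcal/mol too low.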